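`c1cc(/[CH:4]=[CH:7]/[O:1][CH2:8][C:2]#[CH:6])ccn1`

Start with the bonds you have to make and break, C4-C6 and O1-C8, in this reaction: `c1cc(/[CH:4]=[CH:7]/[O:1][CH2:8][C:2]#[CH:6])ccn1>>c1cc([C@@H:4]([CH:6]=[C:2]=[CH2:8])[CH:7]=[O:1])ccn1`. C4-C6 is the new bond, and O1-C8 is the one that breaks. As drawn, from left to right, this step is a propargyl Claisen-type [3,3]-sigmatropic rearrangement to an allene.

Take the reactant atom by atom. O1 has two neighbours, C7 and C8. C7 is double-bonded to C4, and C4 carries the pyridine ring at the carbon across from the ring nitrogen. C8 is a methylene carbon joined to C2, and C2 is triple-bonded to C6, the terminal alkyne carbon. A chain of six atoms runs C4, C7, O1, C8, C2, C6. C4-C6 joins the two ends of that chain, and at the transition state the reacting atoms form a ring of six atoms.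

Now turn to the product side. C4 there carries the pyridine ring, C6 and C7. C7-O1 rises to a double bond, and C7 is now an aldehyde carbon. C4-C7 drops to a single bond. C8-C2 rises to a double bond, C2-C6 goes from triple to double, and C8, C2 and C6 make up the allene.

You need two conventions for the path: energies are given in electronic energy at B3LYP-D3(BJ)/def2-SVP in the gas phase, unless something else is named, and a barrier is counted from the minimum at the reactant end of the path, and charges are IAO charges and bond orders are Wiberg bond orders in the IAO basis.

Now you can follow the path from the reactant end, with your eye on two pairs of atoms, C4 with C6 and O1 with C8: 27% into the stretch of the path in which the bonds change, the electronic energy at B3LYP-D3(BJ)/def2-SVP in the gas phase stands at 24.5 kcal/mol above the minimum at the reactant end of the path; C4-C6 is 2.34 Å long (bond order 0.18), O1-C8 is 1.70 Å long (0.66). Where does the transition state lie? The transition state lies at 39% of the stretch of the path in which the bonds change. How high does the climb reach at that transition state? The calculation gives a 26.7 kcal/mol barrier in electronic energy above the minimum at the reactant end of the path at B3LYP-D3(BJ)/def2-SVP in the gas phase. Beside that stands a 31.1 kcal/mol barrier in electronic energy above the minimum at the reactant end of the path at ωB97M-V/def2-TZVP//B3LYP-D3(BJ)/def2-SVP in the gas phase. And how far have the bond changes come there? Judged by how far the bond changes have come at the transition state, 39% on average (under 40% early, over 60% late), the transition state is early; the per cent of the stretch says where it lies on the way, which is another measure. Along the path the bonds change in one stage.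

Read the same two pairs of atoms again, C4 with C6 and O1 with C8: 48% into the stretch of the path in which the bonds change, the electronic energy at B3LYP-D3(BJ)/def2-SVP in the gas phase stands at 25.3 kcal/mol above the minimum at the reactant end of the path; C4-C6 is 2.13 Å long (bond order 0.43), O1-C8 is 1.96 Å long (0.34). The point at 48% of that stretch is not the path's end: its energy stands 44.6 kcal/mol above the minimum at the product end of the path. The calculation finds a reaction energy in electronic energy between the minima at the two ends of the path at B3LYP-D3(BJ)/def2-SVP in the gas phase that comes to -19.3 kcal/mol.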